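Question: how high is the barrier of the ring closure `CC(=O)[N-:7][N+:2](C)=[CH2:4].CCC[CH:3]=[CH2:8]>>CCC[C@H:3]1[N:7](C(C)=O)[N:2](C)[CH2:4][CH2:8]1`, and how does the figure depend on the way it is quoted?

Start from the drawn structures. In `CC(=O)[N-:7][N+:2](C)=[CH2:4]` the methylene carbon C4 is doubly bonded to the positively charged N2, which carries a methyl group. N2 is joined to the negatively charged N7, and N7 bears an acetyl group. In `CCC[CH:3]=[CH2:8]` the alkene end C8 carries only hydrogens, while C3 bears a propyl chain. C4-C8 forms and N7-C3 forms in the same step. C4-N2 drops to a single bond and C8-C3 drops to a single bond. The product `CCC[C@@H]1CCN(C)N1C(C)=O` holds a five-membered ring with two neighbouring nitrogens. The transition state has the endo shape.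

The forecaster reasoned that the acetyl group spreads the negative charge of N7 into its carbonyl group, so that the nitrogen would be a reluctant partner and the climb would grow. It thought that an alkene with only an alkyl chain should offer no special acceleration. For the reaction energy the forecaster argued that trading pi bonds for two sigma bonds should release much energy. It expected the lost delocalisation of the acyl group and the repulsion of the adjacent nitrogen lone pairs to temper that release.

A convention comes before any energy: energies are given in electronic energy at ωB97M-V/def2-TZVP//B3LYP-D3(BJ)/def2-SVP in the gas phase, unless something else is named, and a barrier is counted from the separated molecules. The calculation finds a 12.0 kcal/mol barrier in electronic energy above the separated molecules at ωB97M-V/def2-TZVP//B3LYP-D3(BJ)/def2-SVP in the gas phase. On the height of the climb, the blind forecast of 18.0 kcal/mol for the barrier in electronic energy above the separated molecules at ωB97M-V/def2-TZVP//B3LYP-D3(BJ)/def2-SVP in the gas phase was 6.0 kcal/mol too high. The product side lies at a reaction energy of -51.0 kcal/mol in electronic energy between the separate, relaxed molecules of the two sides at ωB97M-V/def2-TZVP//B3LYP-D3(BJ)/def2-SVP in the gas phase. The blind forecast of -31.0 kcal/mol for the reaction energy in electronic energy between the separate, relaxed molecules of the two sides at ωB97M-V/def2-TZVP//B3LYP-D3(BJ)/def2-SVP in the gas phase was 20.0 kcal/mol too high.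

Now the level of theory is varied: on the geometries optimised at B3LYP-D3(BJ)/def2-SVP, the saddle point's and those of the minima on both sides, the barrier in electronic energy above the separated molecules in the gas phase comes to 6.5 kcal/mol at B3LYP-D3(BJ)/def2-SVP, 10.1 kcal/mol at B3LYP-D3(BJ)/def2-TZVP, 10.8 kcal/mol at M06-2X/6-311+G(d,p) and 12.0 kcal/mol at ωB97M-V/def2-TZVP. Against the geometry's own level, going from B3LYP-D3(BJ)/def2-SVP to B3LYP-D3(BJ)/def2-TZVP//B3LYP-D3(BJ)/def2-SVP, in electronic energy in the gas phase, raises the barrier, counted from the separated molecules, by 3.6 kcal/mol. Likewise, going from B3LYP-D3(BJ)/def2-SVP to M06-2X/6-311+G(d,p)//B3LYP-D3(BJ)/def2-SVP, in electronic energy in the gas phase, raises the barrier, counted from the separated molecules, by 4.3 kcal/mol.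

The medium comes next. For acetonitrile, going from the gas phase to a conductor-like polarizable continuum model of acetonitrile at B3LYP-D3(BJ)/def2-SVP, in electronic energy, raises the barrier, counted from the separated molecules, by 1.4 kcal/mol. For toluene, going from the gas phase to a conductor-like polarizable continuum model of toluene at B3LYP-D3(BJ)/def2-SVP, in electronic energy, moves the barrier, counted from the separated molecules, by 0.8 kcal/mol, which counts as about the same. With the other toluene model, going from the gas phase to the SMD (solvation model based on density) continuum model of toluene at B3LYP-D3(BJ)/def2-SVP, in electronic energy, moves the barrier, counted from the separated molecules, by 0.6 kcal/mol, which counts as about the same.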